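In the reaction as drawn, `C[C@@H:1]1[S:2][CH:4]=[C:7]1CC#N>>C/[CH:1]=[C:7](\CC#N)[CH:4]=[S:2]`, a methyl group and a hydrogen sit on C1, and a cyanomethyl group sits on C7.

As drawn, from left to right, this step is a four-electron ring opening of a 2H-thiete.

The reactant is a four-membered ring of one sulfur atom and three carbon atoms, with one carbon-carbon double bond inside the ring. The ring carbon that bears the methyl group is a stereocentre. The product is an open chain: a thioaldehyde whose thiocarbonyl carbon is attached to one carbon of an alkene. S2-C1 breaks, and the ring is open. S2-C4, drawn single in the reactant, rises to a double bond. C7-C1 also rises to a double bond. C4-C7 drops to a single bond. In the product, the methyl group on C1 is drawn on the same side of the C7-C1 double bond as the cyanomethyl group on C7, and the thioaldehyde group stands on the opposite side. C1 is no longer a stereocentre.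

Both reaction energies are taken between the reactant and the product, each at its lowest located minimum, the reactant side's energy being taken off the product side's; in this class one molecule becomes another; the level is B3LYP-D3(BJ)/def2-SVP in the gas phase, for geometries and harmonic frequencies too; each species counts as an ideal gas at 1 atm, 298.15 K. In electronic energy the reaction energy is -9.6 kcal/mol, in free energy -10.9 kcal/mol: this step's correction comes to -1.3 kcal/mol. The number of molecules stays the same, so translation and nearly all rotation carry over: the entropy term alone comes to -1.3 kcal/mol. Class aside, over 14,077 computed steps in which one molecule becomes another, none larger than 26 non-hydrogen atoms, the median correction is 0.0 kcal/mol, four in five from -1.7 kcal/mol to +2.8 kcal/mol; for a step whose class is not counted, that gives: the electronic reaction energy as it stands, margin 2.8 kcal/mol. Set apart as this class, 52 counted steps show a median correction of -0.9 kcal/mol, with -1.5 kcal/mol to -0.2 kcal/mol for four in five; the step told here stands inside that range. The class's rule gives a further step's reaction energy in free energy as its electronic reaction energy less 0.9 kcal/mol, give or take 0.7 kcal/mol, as far as that range reaches from the median; the two margins come from how far the corrections scatter; the error of the level itself is in neither. This step by the coarser rule: -9.6 kcal/mol unchanged, against -10.9 kcal/mol from the calculation, a gap of 1.3 kcal/mol, inside that rule's margin of 2.8 kcal/mol. By the class's median, -9.6 kcal/mol less 0.9 kcal/mol, the estimate for this step is -10.5 kcal/mol: a gap of 0.4 kcal/mol to the computed -10.9 kcal/mol, inside the class's margin of 0.7 kcal/mol; the nearer estimate is the class's.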